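I start with what is drawn. The reactant is `O=CC1(C=O)CC1`, with labels `O=C[C:8]1([CH:9]=[O:3])C[CH2:1]1`. A three-membered carbon ring carries two aldehyde groups, both on the same ring carbon, C8. One of these aldehyde groups is the reacting one: its carbon is C9, its hydrogen H9, its oxygen O3. The other aldehyde group stays on C8 throughout. Next to C8 in the ring sits C1, which bears H1. The third ring carbon is a methylene group and takes no part.

Now the products. I see three: `[C-:9]#[O+:3]`, `[H][H]` and `O=C[C:8]1=[CH:1]C1`. I go through the bonds one by one. C8-C9 breaks, and the aldehyde carbon leaves with its oxygen. C9-H9 breaks as well. C1-H1 breaks on the ring. H1-H9 forms, and that is the hydrogen molecule. C8-C1 rises to a double bond inside the small ring, and C9-O3 rises to a triple bond in carbon monoxide. That makes three bonds that break and one that forms in the same step.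

What about the saddle point? Five of the six named atoms make up a ring there: C8, C9, H9, H1 and C1. O3 stands outside that ring, on C9.

The saddle point and the minima on both sides were optimised at B3LYP-D3(BJ)/def2-SVP. Each other level is a single point on those geometries.

Now my questions. How high is the barrier at the geometry's own level? What do the other two levels make of it? How much energy separates the two ends of the path?

I need a convention: energies are given in electronic energy at B3LYP-D3(BJ)/def2-SVP in the gas phase, unless something else is named, and a barrier is counted from the minimum at the reactant end of the path.

I take the geometry's own level to begin with. The calculation finds a barrier of 94.0 kcal/mol in electronic energy above the minimum at the reactant end of the path at B3LYP-D3(BJ)/def2-SVP in the gas phase. The two ends of the path are separated by a reaction energy of 71.4 kcal/mol in electronic energy between the minima at the two ends of the path at B3LYP-D3(BJ)/def2-SVP in the gas phase.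

Next level. The single points yield a barrier of 95.8 kcal/mol in electronic energy above the minimum at the reactant end of the path at M06-2X/def2-TZVP//B3LYP-D3(BJ)/def2-SVP in the gas phase. As for the shift, in electronic energy in the gas phase, the change from B3LYP-D3(BJ)/def2-SVP to M06-2X/def2-TZVP//B3LYP-D3(BJ)/def2-SVP raises the barrier, counted from the minimum at the reactant end of the path, by 1.8 kcal/mol. Along with this comes a reaction energy of 66.3 kcal/mol in electronic energy between the minima at the two ends of the path at M06-2X/def2-TZVP//B3LYP-D3(BJ)/def2-SVP in the gas phase.

Third level. Here I get a barrier of 96.4 kcal/mol in electronic energy above the minimum at the reactant end of the path at ωB97M-V/def2-TZVP//B3LYP-D3(BJ)/def2-SVP in the gas phase. The ends of the path stand apart by a reaction energy of 66.5 kcal/mol in electronic energy between the minima at the two ends of the path at ωB97M-V/def2-TZVP//B3LYP-D3(BJ)/def2-SVP in the gas phase. Against the geometry's own level, in electronic energy in the gas phase, the change from B3LYP-D3(BJ)/def2-SVP to ωB97M-V/def2-TZVP//B3LYP-D3(BJ)/def2-SVP raises the barrier, counted from the minimum at the reactant end of the path, by 2.4 kcal/mol.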